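Notes to self on the ring closure of `C[C:2]1=[N:6][C:7](N)=[CH:9]CN1N` to `C[C:2]12[N:6]=[C:7](N)[CH:9]1CN2N`. Start with what sits where. C2 carries a methyl group and is bonded to N6 by a double bond and to the ring nitrogen that bears an amino group. C7 carries an amino group and lies between N6 and C9. C9 is a ring carbon with one hydrogen, and its other neighbour is the ring methylene group. All four labelled atoms belong to the same six-membered ring, and they run in a row: C2, N6, C7, C9.

Now the bonds as drawn. C2-C9 forms, across the ring. C2-N6 drops to a single bond. C7-N6 rises to a double bond. C7-C9 drops to a single bond. The new bond cuts the six-membered ring into two four-membered rings that share the C2-C9 edge, and the reacting atoms make a ring of four atoms at the transition state.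

What would one guess from this alone? The forecaster reasoned that the reactant's two double bonds are conjugated and that the amino group on C7 and the amino-bearing ring nitrogen feed into them. It reasoned that the product gives up this conjugation and has to pay for two fused four-membered rings. The step should therefore cost energy overall, and the forecaster inferred that the saddle point would look like the product. The forecaster pictured the new bond and the shift of the double bond as one electronic event, so the path should show no intermediate. Loss of conjugation plus the two small rings was what the forecaster thought would set the height of the barrier.

Conventions before any numbers. For energies, barriers are counted from the minimum at the reactant end of the path; unless something else is named they are given in electronic energy, in the gas phase, at B3LYP-D3(BJ)/def2-SVP. For bonding, the bond orders are of Wiberg's kind, in the IAO basis and the charges are IAO charges.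

Now walk the path from the reactant end, keeping an eye on the distance between the methyl-bearing carbon and the ring carbon with one hydrogen. On the way to the top the calculation gives this situation: 26% into the stretch of the path in which the bonds change, the electronic energy at B3LYP-D3(BJ)/def2-SVP in the gas phase stands at 57.6 kcal/mol above the minimum at the reactant end of the path; C2-C9 is 2.15 Å long (bond order 0.36). Where is the top itself? According to the calculation, the transition state lies at 38% of the stretch of the path in which the bonds change. The next thing to check is where the two carbons stand past the saddle point, on the product side. There, 50% into the stretch of the path in which the bonds change, the electronic energy at B3LYP-D3(BJ)/def2-SVP in the gas phase stands at 57.6 kcal/mol above the minimum at the reactant end of the path; C2-C9 is 2.00 Å long (bond order 0.59).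

How high is the climb? At the top the calculation gives a barrier of 58.2 kcal/mol in electronic energy above the minimum at the reactant end of the path at B3LYP-D3(BJ)/def2-SVP in the gas phase. A single-point energy on the same geometries gives a barrier of 54.8 kcal/mol in electronic energy above the minimum at the reactant end of the path at ωB97M-V/def2-TZVP//B3LYP-D3(BJ)/def2-SVP in the gas phase.

Checking against the forecast, item by item. On the height: the blind forecast of 45.0 kcal/mol for the barrier in electronic energy above the minimum at the reactant end of the path at B3LYP-D3(BJ)/def2-SVP in the gas phase came out 13.2 kcal/mol too low. On the place of the saddle point: the blind forecast that the transition state would be late does not hold: judged by how far the bond changes have come, the transition state is central. On the shape of the path: the forecast that the path would run in one stage holds: the path has a single stage.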